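You start from the groups at the reacting atoms: in `C1CC1[C@@H]1[O:1][CH2:9][CH2:5]1>>C1CC1[C@H]([O+:1]=[CH-:9])[CH3:5]` a cyclopropyl group and a hydrogen sit on the ring carbon that is bonded to both O1 and C5. The steps classed with this one are steps that start from one molecule, taken from two public data sets and computed anew; they share one pattern of bonds with it: a carbon-hydrogen bond forms, a carbon-carbon bond breaks, a carbon-hydrogen bond breaks and a carbon-oxygen single bond becomes a double bond. In the steps of one class the same bonds change and the same ones share an atom; the members have at most 10 non-hydrogen atoms.

What is the reactant? It is an oxetane, a four-membered ring made of O1, C9, C5 and the carbon with the cyclopropyl group. That carbon is the one stereocentre of the molecule. C9 is a methylene carbon bonded to O1 and C5, and H9 is one of its two hydrogens. C5 is a methylene carbon as well, bonded to C9 and to the carbon with the cyclopropyl group.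

Which bonds change? C9-H9 breaks and C5-H9 forms. C5-C9 breaks in the same step, and the four-membered ring opens. C9-O1 rises to a double bond. What do the reacting atoms form at the saddle point? C5, H9 and C9 form a three-membered ring there, and O1 lies outside it.

And what is new in the product? C5 is now a methyl group, and C9 bears a single hydrogen. The new double bond joins C9 to O1, with a formal positive charge on O1 and a formal negative charge on C9.

In this class one molecule passes through the saddle point; its barriers here are measured from the minimum at the reactant end of the path, at B3LYP-D3(BJ)/def2-SVP, on that level's own geometries and harmonic frequencies, the gas ideal at 1 atm, 298.15 K. To reach a free energy of activation the electronic barrier is corrected for zero-point energy, for thermal enthalpy and, through minus the temperature times its change, for entropy. -4.0 kcal/mol: that is the correction of this step, whose barrier is 86.2 kcal/mol in electronic energy and 82.2 kcal/mol in free energy. Counted over 199 of the class's steps, the correction has a median of -4.2 kcal/mol; the middle four fifths reach from -6.1 kcal/mol to -3.2 kcal/mol; the step told here lies inside that range. With 4.2 kcal/mol taken off, the electronic barrier met the barrier in free energy within 1.9 kcal/mol in at least four of five counted steps; the same serves for a further step of the class. The rule's answer for this step is 82.0 kcal/mol, the calculated barrier 82.2 kcal/mol; they part by 0.2 kcal/mol: inside the margin.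

How often such an estimate holds was counted on some computed cases of the class; for further cases it may hold less often.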